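What do the drawn structures show? The reactant `N#[C:2][CH2:1][NH:3][CH:6]=O` is a chain. The methylene carbon C1 carries the cyano carbon C2 on one side and the nitrogen N3 on the other. N3 bears one hydrogen and the formyl carbon C6, which has its own hydrogen and a carbonyl oxygen.

Which bonds must change? The products are `[NH:3]=[CH2:1]` and `N#[C:2][CH:6]=O`. C1-C2 breaks, and C6-N3 breaks. C6-C2 forms, so the cyano group sits on the formyl carbon in the product. N3-C1 rises to a double bond. The reacting atoms C1, N3, C6 and C2 form a ring of four atoms at the transition state.

What would one expect from the structures alone? The forecaster reasoned that a four-centred arrangement should be costly to reach. It reasoned that both bonds to be broken are strong ones, and that the amide bond has partial double-bond character from conjugation with the carbonyl group. The barrier was therefore expected to be very high. The forecaster pictured the cyano carbon as a soft, linear migrating group that could sit away from both partners, so that C1-C2 should be long at the saddle point. The forecaster thought the amide bond stiffer, so that C6-N3 should be stretched to a smaller extent. C1-C2 was expected to be further along than C6-N3.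

The saddle point and the energies at B97-D3/def2-mSVP are those of the data set of Grambow, Pattanaik and Green: electronic energies with zero-point energy in the gas phase, each side as the set optimised it, the molecules of a side together as one complex. The set checked that the motion of the imaginary mode fits the bonds that change and reports no path followed down from the saddle point. Bond orders (Wiberg, IAO basis) and IAO charges are ours, at B3LYP-D3(BJ)/def2-SVP on the set's geometries, as is any energy named at that level.

How long are the three bonds at the saddle point? The optimised structure has 2.01 Å for C6-C2 and 2.37 Å for C1-C2 and 1.61 Å for C6-N3 at the transition state. For reference, the chain shows a C1-C2 distance of 1.47 Å in the reactant and a C6-N3 distance of 1.38 Å.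

Now the carbon-carbon bond that breaks: the blind forecast of 2.05 Å for C1-C2 at the transition state came out 0.32 Å too short. For the amide bond, the forecast of 1.75 Å for C6-N3 came out 0.14 Å too long, which counts as a hit.

How far has each bond come? In bond order, C1-C2 stands at 81% of its change in bond order, and C6-N3 stands at 44% of its change in bond order. The blind forecast that C1-C2 would be further along than C6-N3 at the transition state holds: at the transition state, C1-C2 is further along than C6-N3. The new bond is next: C6-C2 stands at 41% of its change in bond order at the transition state. Across the ring, the three forming and breaking bonds have made 56% of their change in bond order on average, and this is a central transition state.

What does the migrating carbon carry? The calculation assigns a charge of 0.11 e on C2 in the reactant and a charge of -0.21 e on C2 at the transition state.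

How high is the climb? The calculation finds a 75.3 kcal/mol barrier above the reactant. The blind forecast of 70.0 kcal/mol for the barrier came out 5.3 kcal/mol too low.

How do the two sides compare? The step has a reaction energy that comes to 33.3 kcal/mol. The way back meets a reverse barrier of 42.0 kcal/mol above the products' complex.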